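Groups at the reacting atoms, read off the drawing `COC(=O)[C:9]1=[C:5](c2ccc(C#N)cc2)[O:4][C:8](=[O:6])[C:3]1=[O:10]>>COC(=O)[C:9]([C:5](c1ccc(C#N)cc1)=[O:4])=[C:3]=[O:10].[C-:8]#[O+:6]`: a methyl ester group on C9, a para-cyanophenyl group on C5, a carbonyl oxygen O6 on C8 and a carbonyl oxygen O10 on C3. As drawn, from left to right, this step is a loss of carbon monoxide from a furan-2,3-dione to an alpha-oxoketene. The reactant `COC(=O)[C:9]1=[C:5](c2ccc(C#N)cc2)[O:4][C:8](=[O:6])[C:3]1=[O:10]` is a five-membered ring that runs C9, C5, O4, C8, C3 and closes back on C9, and none of its ring atoms carries hydrogen. C9 and C5 share the one carbon-carbon double bond of the ring. O4 is the ring oxygen, bonded to C5 on one side and to C8 on the other, so C8 is the carbonyl carbon of a cyclic ester. C3 is a ketone carbon, directly bonded to C8 and to C9, which puts the two carbonyl groups next to each other in the ring. The cyano group stands on the aryl ring opposite the bond to C5. Two bonds break, O4-C8 and C8-C3, and these are the two ring bonds at C8. The ring opens there and C8 departs with O6 as carbon monoxide `[C-:8]#[O+:6]`, where C8-O6, a double bond in the reactant, is drawn as a triple bond with a formal negative charge on C8 and a formal positive charge on O6. No new bond forms between atoms that were apart. In the open chain that remains, O4-C5 rises to a double bond, C9-C5 drops to a single bond, and C3-C9 rises to a double bond. New in the alpha-oxoketene `COC(=O)[C:9](=[C:3]=[O:10])[C:5](=[O:4])c1ccc(C#N)cc1` are a ketone at C5, which now bears O4, the aryl group and C9, and a ketene unit at C3, which now bears only C9 and O10.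

Barriers from the reactant at its lowest located minimum, in electronic energy, in the gas phase, on geometries optimised at B3LYP-D3(BJ)/def2-SVP. Between B3LYP/def2-SVP and B3LYP-D3(BJ)/def2-SVP this step's barrier moves by -0.8 kcal/mol: from 30.7 kcal/mol to 29.9 kcal/mol. The class's own record, 219 steps computed alike: a median move of -0.5 kcal/mol, eight of ten from -1.0 kcal/mol to -0.2 kcal/mol: this step lies inside that span. The class's median move, -0.5 kcal/mol, is small: what counts on a next step of this class computed alike is the allowance: the barrier at B3LYP/def2-SVP with the median added came within 0.5 kcal/mol of the barrier at B3LYP-D3(BJ)/def2-SVP in eight of ten or more of these steps. Tried on this step: 30.2 kcal/mol expected, 29.9 kcal/mol found at B3LYP-D3(BJ)/def2-SVP: off by 0.3 kcal/mol, inside the allowance.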